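One bond has to be made and one has to be broken in `C[Se@@:7]([CH2:9][C:4](C(F)(F)F)=[CH2:2])=[O:1]>>C[Se:7][O:1][CH2:2][C:4](C(F)(F)F)=[CH2:9]`: C2-O1 forms and C9-Se7 breaks. As drawn, from left to right, this step is a [2,3]-sigmatropic rearrangement of an allylic sulfoxide or selenoxide (the Mislow-Evans type).

Both sides hold the same atoms, so this is a change within one molecule, with no partner coming in. In the reactant, Se7 carries three groups as drawn: a methyl group, O1 on a double bond, and the methylene carbon C9. C9 is bonded to C4, and C4 bears a trifluoromethyl group and a double bond to the terminal methylene carbon C2. The two atoms that must meet, O1 and C2, therefore stand at the two ends of a chain of five atoms: O1, Se7, C9, C4 and C2. Se7 is drawn with a defined configuration, and the molecule carries no formal charge.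

Three further bonds change their order in the same step. C4-C9 rises to a double bond. C2-C4 drops to a single bond. Se7-O1 drops to a single bond. No hydrogen moves, and the methyl group on Se7 and the trifluoromethyl group on C4 take no part in any bond change. At the saddle point the reacting atoms form a ring of five atoms.

In the product, the new C2-O1 bond puts a methylene carbon on oxygen. Se7 has two neighbours, the methyl group and O1, both on single bonds, and it has no drawn configuration. C9 is the terminal methylene carbon of the alkene.

Gas phase, electronic energies, barriers from the reactant at its lowest located minimum; the geometries come from B3LYP-D3(BJ)/def2-SVP. Between B3LYP-D3(BJ)/def2-SVP and ωB97M-V/def2-TZVP this step's barrier moves by +7.1 kcal/mol: from 8.0 kcal/mol to 15.1 kcal/mol. The 99 steps of its class computed alike show +12.1 kcal/mol in the median for that change, eight of ten between +7.3 kcal/mol and +13.6 kcal/mol: this step lies under the lower end of that span. In eight of ten or more of these steps the class's median, added to the barrier at B3LYP-D3(BJ)/def2-SVP, gave the barrier at ωB97M-V/def2-TZVP to within 4.8 kcal/mol: on a next step of the class computed alike allow for that much. On this step itself 8.0 kcal/mol with the median added gives 20.1 kcal/mol, 5.0 kcal/mol from the 15.1 kcal/mol at ωB97M-V/def2-TZVP: outside that allowance; taken as it is, the barrier at B3LYP-D3(BJ)/def2-SVP misses that at ωB97M-V/def2-TZVP by 7.1 kcal/mol; this step is one of the 99 steps counted.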